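`CC(=O)/[C:4](C)=[S+:2]/[O-:6].FC(F)(F)[C:1]#[CH:3]`

Let us begin at the whiteboard with the ring in which the bonds change: at the saddle point the reacting atoms form a ring of five atoms, C4, S2, O6, C1 and C3. We write the step out in full: `CC(=O)/[C:4](C)=[S+:2]/[O-:6].FC(F)(F)[C:1]#[CH:3]>>CC(=O)[C@:4]1(C)[S:2][O:6][C:1](C(F)(F)F)=[CH:3]1`.

The step drawn here, read from left to right, is a 1,3-dipolar cycloaddition of a sulfine (a thiocarbonyl oxide) to an alkyne. This sulfine has two forms, and this step starts from the one with the larger group on carbon across from the oxygen; its barrier and reaction energy count from that form alone.

Now we read the drawing. C4 carries a methyl group and a carbonyl group and is doubly bonded to S2, and S2 bears O6. The alkyne carries the trifluoromethyl group on C1, and C3 bears its hydrogen. Two bonds form, C4-C3 and O6-C1. C4-S2 drops to a single bond, and the triple bond C3-C1 is a double bond in the product. The transition state is s-trans: the non-reacting carbonyl group on C4 has its oxygen on the side of its bond to C4 away from the double bond C4-S2.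

The saddle point and the minima on both sides are optimised at B3LYP-D3(BJ)/def2-SVP, and every other level is a single point on those geometries. So we have three questions on the board. How high does each level put this saddle point? What reaction energy does each level give? And how far does each barrier stand from the one at the geometry's own level?

For all that comes next, the level is B3LYP-D3(BJ)/def2-SVP in the gas phase, the energies are given in electronic energy and a barrier is counted from the separated molecules, unless something else is named. Our starting number is a barrier that comes to 13.5 kcal/mol above the separated molecules, in electronic energy at B3LYP-D3(BJ)/def2-SVP in the gas phase. The first single point gives a barrier that comes to 12.8 kcal/mol above the separated molecules, in electronic energy at PBE0-D3(BJ)/def2-SVP//B3LYP-D3(BJ)/def2-SVP in the gas phase. Next on the board we write a barrier that comes to 20.3 kcal/mol above the separated molecules, in electronic energy at PBE0-D3(BJ)/def2-TZVP//B3LYP-D3(BJ)/def2-SVP in the gas phase. Then comes a barrier that comes to 22.8 kcal/mol above the separated molecules, in electronic energy at ωB97M-V/def2-TZVP//B3LYP-D3(BJ)/def2-SVP in the gas phase. The fifth entry is a barrier that comes to 26.2 kcal/mol above the separated molecules, in electronic energy at ωB97X-D/def2-TZVP//B3LYP-D3(BJ)/def2-SVP in the gas phase.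

Now the two sides of the step. We begin again at the geometry's own level, with a -63.1 kcal/mol reaction energy between the separate, relaxed molecules of the two sides, in electronic energy at B3LYP-D3(BJ)/def2-SVP in the gas phase. The first single point gives a -70.6 kcal/mol reaction energy between the separate, relaxed molecules of the two sides, in electronic energy at PBE0-D3(BJ)/def2-SVP//B3LYP-D3(BJ)/def2-SVP in the gas phase. Beside it we write a -53.4 kcal/mol reaction energy between the separate, relaxed molecules of the two sides, in electronic energy at PBE0-D3(BJ)/def2-TZVP//B3LYP-D3(BJ)/def2-SVP in the gas phase. Then comes a -53.1 kcal/mol reaction energy between the separate, relaxed molecules of the two sides, in electronic energy at ωB97M-V/def2-TZVP//B3LYP-D3(BJ)/def2-SVP in the gas phase. The fifth entry is a -50.3 kcal/mol reaction energy between the separate, relaxed molecules of the two sides, in electronic energy at ωB97X-D/def2-TZVP//B3LYP-D3(BJ)/def2-SVP in the gas phase.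

That leaves the third question, and we take the barriers in the same order. From B3LYP-D3(BJ)/def2-SVP to PBE0-D3(BJ)/def2-SVP//B3LYP-D3(BJ)/def2-SVP the barrier, counted from the separated molecules, moves by 0.7 kcal/mol: the two values count as about the same; both barriers are in electronic energy in the gas phase. We move along the board: from B3LYP-D3(BJ)/def2-SVP to PBE0-D3(BJ)/def2-TZVP//B3LYP-D3(BJ)/def2-SVP the barrier, counted from the separated molecules, rises by 6.8 kcal/mol; both barriers are in electronic energy in the gas phase. Then, from B3LYP-D3(BJ)/def2-SVP to ωB97M-V/def2-TZVP//B3LYP-D3(BJ)/def2-SVP the barrier, counted from the separated molecules, rises by 9.3 kcal/mol; both barriers are in electronic energy in the gas phase. And for the fifth entry, from B3LYP-D3(BJ)/def2-SVP to ωB97X-D/def2-TZVP//B3LYP-D3(BJ)/def2-SVP the barrier, counted from the separated molecules, rises by 12.7 kcal/mol; both barriers are in electronic energy in the gas phase.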